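The reaction as drawn is `Clc1cccc(C[C:8]#[CH:2])c1.C[B:9](C)[Cl:6]>>C[B:9](C)/[C:8](Cc1cccc(Cl)c1)=[CH:2]\[Cl:6]`. Start with the reacting atoms and their neighbours. C2 is the terminal carbon of the triple bond and carries one hydrogen. C8 is the inner carbon and carries a methylene group, which links it to a benzene ring with a chlorine on it. That ring chlorine is a bystander; Cl6 is the chlorine on boron. B9 carries two methyl groups besides Cl6.

As drawn, from left to right, this step is a haloboration of an alkyne, boron and the halogen adding to one side over four centres.

Partner A is `[CH:2]#[C:8]Cc1cccc(Cl)c1`, which bears C2 and C8, and partner B is `C[B:9](C)[Cl:6]`, which bears Cl6 and B9.

Which bonds have to change? C8-B9 forms, C2-Cl6 forms and B9-Cl6 breaks. C8-C2 is drawn triple on the left and double on the right. All of this is drawn as one step, so the open questions concern its course. Is there a resting point on the way? How far has each bond come at the top of the path? Do the two bonds at Cl6 change in step? Which partner gives electrons, and what does the climb cost?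

The path comes first. The path has a single stage, and the saddle point on it has a single imaginary frequency of 283i cm-1.

What does the structure at the top look like? The optimised geometry has lengths of 1.73 Å for C8-B9 and 2.40 Å for C2-Cl6 and 2.01 Å for B9-Cl6 at the transition state. For comparison, the two new bonds end with C8-B9 measuring 1.58 Å at the product end of the path and C2-Cl6 measuring 1.76 Å. The breaking bond starts with B9-Cl6 measuring 1.79 Å at the reactant end of the path.

Lengths alone leave the progress of each bond open, and bond orders speak to it directly. For these numbers, bond orders are Wiberg bond orders in the IAO basis and charges are IAO charges, at B3LYP-D3(BJ)/def2-SVP. C8-B9 has made 62% of its change in bond order at the transition state, C2-Cl6 has made 27% of its change in bond order, and B9-Cl6 has made 40% of its change in bond order. Comparing the boron-carbon bond with the other two, at the transition state, C8-B9 is further along than C2-Cl6, and at the transition state, C8-B9 is further along than B9-Cl6.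

And the two bonds at Cl6? Along the path C2-Cl6 and B9-Cl6 change together.

Where between the two ends does this structure lie? The saddle point is central, and the three forming and breaking bonds have made 43% of their change in bond order on average at the transition state.

Which way does charge flow between the two molecules? Partner A has given up 0.26 e of charge at the transition state, and partner B has taken up 0.26 e of charge at the transition state. The frontier orbitals point the same way: the gap from the HOMO of partner A to the LUMO of partner B at B3LYP-D3(BJ)/def2-SVP, 6.0 eV, is smaller than the gap from the HOMO of partner B to the LUMO of partner A at B3LYP-D3(BJ)/def2-SVP, 7.2 eV.

How high is the climb? For the energies, here the level is PBE0-D3(BJ)/def2-SVP//B3LYP-D3(BJ)/def2-SVP in the gas phase, energies are told in electronic energy and a barrier is measured from the separated molecules, save where something else is named. The step needs a 13.4 kcal/mol barrier above the separated molecules, in electronic energy at PBE0-D3(BJ)/def2-SVP//B3LYP-D3(BJ)/def2-SVP in the gas phase.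

What does it cost to bend each partner into shape, and what comes back once they interact? At the geometry level, the 15.1 kcal/mol of electronic energy to distort partner A, the 26.3 kcal/mol of electronic energy to distort partner B and the electronic interaction energy of -24.9 kcal/mol between them add up to the barrier of 16.5 kcal/mol in electronic energy above the separated molecules at B3LYP-D3(BJ)/def2-SVP in the gas phase.

Where does the step end? The calculation closes it with a -17.5 kcal/mol reaction energy between the separate, relaxed molecules of the two sides, in electronic energy at PBE0-D3(BJ)/def2-SVP//B3LYP-D3(BJ)/def2-SVP in the gas phase.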